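Bonds to account for in `O=C[C:9]1=[C:2](Cl)[CH2:3][S:4](=O)(=O)[CH2:8]1>>O=C[C:9]([C:2](Cl)=[CH2:3])=[CH2:8].O=[S:4]=O`: C3-S4 and C8-S4 break, and the step forms no bond between atoms that were unbonded. The step drawn here, read from left to right, is a cheletropic loss of sulfur dioxide from a 3-sulfolene to a diene. The reactant `O=C[C:9]1=[C:2](Cl)[CH2:3][S:4](=O)(=O)[CH2:8]1` is a five-membered ring of one sulfur and four carbons. The ring runs S4, C3, C2, C9, C8 and closes back on S4. S4 is a sulfone sulfur, with two doubly bonded oxygens, and its carbon neighbours are C3 and C8. C3 and C8 are both methylene groups. The one double bond of the ring lies between C2 and C9. C2 carries a chlorine and C9 carries an aldehyde group. The product side holds two separate molecules. One is the open-chain diene `[CH2:3]=[C:2](Cl)[C:9](=[CH2:8])C=O`. Its four-carbon chain reads C3, C2, C9, C8, with C3 and C8 as the methylene ends and C2 and C9 as the inner carbons. C3-C2 rises to a double bond, C9-C8 rises to a double bond, and C2-C9 drops to a single bond. The other molecule is sulfur dioxide `O=[S:4]=O`, where S4 has only its two oxygens as partners. By reaction energy is meant the difference between the separate, relaxed molecules of the two sides; one set of geometries, optimised at B3LYP-D3(BJ)/def2-SVP, serves both levels; the comparison is of electronic energies in the gas phase. The reaction energy of this step is 6.8 kcal/mol at B3LYP-D3(BJ)/def2-SVP, 16.5 kcal/mol at ωB97M-V/def2-TZVP: the reaction energy shifts by +9.7 kcal/mol. Over 493 counted steps of this class, the median shift is +8.8 kcal/mol and eight of ten fall between +7.6 kcal/mol and +10.1 kcal/mol; among those counted, this step lies inside that span. Given a further step of the class, add 8.8 kcal/mol to the value at B3LYP-D3(BJ)/def2-SVP, and the result estimates its reaction energy at ωB97M-V/def2-TZVP, allowing 1.3 kcal/mol, as far as that span reaches from the median; the margin is on the shift between the two levels alone, not on how accurate either level is. For this step the rule yields 6.8 kcal/mol plus 8.8 kcal/mol, that is 15.6 kcal/mol, where ωB97M-V/def2-TZVP gives 16.5 kcal/mol; the difference, 0.9 kcal/mol, is inside the margin.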